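`O=[C:1]=[CH:5]F.C[Si](C)(C)CC[CH:9]=[O:7]`

Fluorine in one ketene and a methyl group in the other sit directly on C5, the terminal ketene carbon, and nothing else differs between the two reactions. The fluoro member starts from `O=C=CF`, the methyl member from `CC=C=O`, and both meet the same aldehyde, `C[Si](C)(C)CCC=O`. With labels, the fluoro reaction reads `O=[C:1]=[CH:5]F.C[Si](C)(C)CC[CH:9]=[O:7]>>C[Si](C)(C)CC[C@@H:9]1[C@H:5](F)[C:1](=O)[O:7]1`. Each ketene adds across the carbonyl group and closes a four-membered lactone ring. C5-C9 forms and C1-O7 forms, while C5-C1 and C9-O7 each drop to a single bond. The changed group therefore stands on an atom that gains a bond, and that atom is joined to C1, which gains one too. The trimethylsilyl group of the aldehyde stands two methylene groups away from C9 and is the same in both members.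

The forecaster reasoned that the approach of the aldehyde oxygen to C1 would decide the barrier. It reasoned that whatever made C1 more electron-poor should lower that barrier. The forecaster expected fluorine on C5 to withdraw electron density through the sigma framework. It reasoned that fluorine would lower the empty in-plane orbital at C1. The forecaster expected a methyl group to push electron density toward the cumulated system and to leave C1 less electrophilic. The forecaster expected the fluoro member to have the lower barrier, and it judged the gap from the contrast between a withdrawing halogen and a donating alkyl group.

Unless something else is named, an energy here is an electronic energy at ωB97M-V/def2-TZVP on geometries from B3LYP-D3(BJ)/def2-SVP in the gas phase, and a barrier is counted from the separated molecules. Regarding the order of the two barriers, the blind forecast that the fluoro member would have the lower barrier holds: the barrier in electronic energy above the separated molecules at ωB97M-V/def2-TZVP//B3LYP-D3(BJ)/def2-SVP in the gas phase for the methyl member, 22.9 kcal/mol, is higher than that for the fluoro member, 11.5 kcal/mol. The blind forecast of 3.0 kcal/mol for the gap by which the fluoro member would lie below the other, both barriers taken in electronic energy above the separated molecules at ωB97M-V/def2-TZVP//B3LYP-D3(BJ)/def2-SVP in the gas phase, came out 8.4 kcal/mol too small. In the calculation, the barrier in electronic energy above the separated molecules at ωB97M-V/def2-TZVP//B3LYP-D3(BJ)/def2-SVP in the gas phase of the methyl member lies 11.4 kcal/mol above that of the fluoro member.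

Each member's transition state comes next, atom by atom. The bond orders are of Wiberg's kind, in the IAO basis and the charges are IAO charges, at B3LYP-D3(BJ)/def2-SVP. The changed group sits on C5, and here the charge on C5 at the transition state of the methyl member, -0.29 e, is more negative than that at the transition state of the fluoro member, -0.04 e. At the other end of C5-C9, the charge on C9 at the transition state of the fluoro member, 0.24 e, and that at the transition state of the methyl member, 0.25 e, are about the same.

The attention then turns to the central ketene carbon and the aldehyde oxygen, the two atoms that C1-O7 joins. On C1, the charge on C1 at the transition state of the fluoro member, 0.41 e, is more negative than that at the transition state of the methyl member, 0.44 e. On O7, the charge on O7 at the transition state of the methyl member, -0.41 e, is more negative than that at the transition state of the fluoro member, -0.38 e.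

Charges on single atoms leave open how far the bonds themselves have come. For the two forming bonds, the mean share of their change in bond order that the two forming bonds have made at the transition state of the methyl member, 36%, is larger than that at the transition state of the fluoro member, 30%. The transition state is early in both members. On how evenly the two bonds change, the synchronicity at the transition state of the fluoro member, 0.78, is smaller than that at the transition state of the methyl member, 0.84.

The step ends in the lactones `C[Si](C)(C)CC[C@H]1OC(=O)[C@H]1F` and `C[C@@H]1C(=O)O[C@@H]1CC[Si](C)(C)C`. The reaction energy in electronic energy between the separate, relaxed molecules of the two sides at ωB97M-V/def2-TZVP//B3LYP-D3(BJ)/def2-SVP in the gas phase for the methyl member, -34.7 kcal/mol, is higher than that for the fluoro member, -46.7 kcal/mol. A second pair of barriers closes the comparison: the barrier in electronic energy above the separated molecules at B3LYP-D3(BJ)/def2-SVP in the gas phase for the methyl member, 18.4 kcal/mol, is higher than that for the fluoro member, 8.5 kcal/mol.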